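`CC[C:8](=[CH2:6])[N-:1][N+:4]#[C:2]c1ccccc1`

You have a phenyl group on C2 and an ethyl group on C8 in this step: `CC[C:8](=[CH2:6])[N-:1][N+:4]#[C:2]c1ccccc1>>CC[C:8]1=[N:1][N:4]=[C:2](c2ccccc2)[CH2:6]1`. As drawn, from left to right, this step is a 1,5-electrocyclisation of an N-vinyl nitrile imine. What is the molecule on the left? It is an open chain with formal charges on two neighbouring nitrogens: N1 carries the negative one, N4 the positive one. C2 holds the phenyl group and is joined to N4 by a triple bond. N1 is bonded to C8, and C8 is joined by a double bond to C6, a methylene end with two hydrogens. And the molecule on the right? It is a neutral five-membered ring, whose atoms run C2, N4, N1, C8, C6 and back to C2. Which bonds differ between the two drawings? One bond forms, C2-C6, and none breaks. C8-C6 drops to a single bond, and N1-C8 rises to a double bond. C2-N4, triple on the left, is a double bond on the right. What sits at the new bond? C6 stands in the ring as a methylene group between C2, with its phenyl group, and C8, with its ethyl group.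

Only the level of the energy changes: the geometries are those of B3LYP-D3(BJ)/def2-SVP; all energies are electronic energies in the gas phase; by reaction energy is meant the difference between the reactant and the product, each at its lowest located minimum. The reaction energy of this step is -45.3 kcal/mol at M06-2X/def2-TZVP, -51.6 kcal/mol at ωB97M-V/def2-TZVP: a shift of -6.3 kcal/mol. Among the 133 steps counted for this class, shifts run from -6.5 kcal/mol to -5.1 kcal/mol in eight cases of ten, with a median of -5.8 kcal/mol; this step is among those counted and lies inside that span. For a further step in this class, take 5.8 kcal/mol off its reaction energy at M06-2X/def2-TZVP to estimate the one at ωB97M-V/def2-TZVP, give or take 0.7 kcal/mol, that span's farthest reach from its median; that margin is on the change of level alone. This step by the rule: -45.3 kcal/mol less 5.8 kcal/mol comes to -51.1 kcal/mol, where ωB97M-V/def2-TZVP gives -51.6 kcal/mol; the difference, 0.5 kcal/mol, is inside the margin.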